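Reading `CC[C:6](=[CH2:5])[CH2:4][O:1][C:7](SC)=[S:3]>>CC[C:6]([CH2:5][S:3][C:7](SC)=[O:1])=[CH2:4]` from the left: an ethyl group sits on C6, the middle carbon of the unit C4, C6, C5, and so stands next to both end carbons. C5 is a bare methylene end, double-bonded to C6. C4 is a methylene as well, single-bonded to C6 and carrying O1. O1 links on to C7, which holds S3 by a double bond and bears a methylthio group. The reactant has its two reacting ends at C5 and S3, with the chain between them running through C6, C4, O1 and C7.

In the one step drawn, S3-C5 forms at the methylene end and, in the same step, O1-C4 breaks. At the saddle point the reacting atoms make a ring of six atoms, boat-shaped. On the carbon side, C4-C6 rises to a double bond and C6-C5 drops to a single bond. On the other side, C7-O1 rises to a double bond and S3-C7 drops to a single bond. In the product, C5 is a methylene bearing S3, C4 is the new methylene end on C6, and C7 is a carbonyl carbon.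

The numbers of 40 reactions of our own computing, each, as drawn, a [3,3] rearrangement of an O-allylic thiono compound to the S-allylic thiolo compound, drawn as one step, stand together on a card (a summary in numbers, counted over reactions of one class) of this reaction's class; they all start from an O-allylic S-methyl xanthate, N,N-dimethylthionocarbamate, O-methyl thionocarbonate or thionoester, and bear on the allyl part no group, one group on the middle carbon, or two methyl groups on the carbon that bears oxygen or the far end carbon; of each the card counts the path that passes through a boat-shaped saddle point. Measured from the minimum at the reactant end of the path, every barrier here is an electronic energy at ωB97M-V/def2-TZVP//B3LYP-D3(BJ)/def2-SVP in the gas phase. Half of the card's barriers lie under 31.5 kcal/mol, half over it; the middle eight tenths reach from 26.7 kcal/mol to 34.3 kcal/mol. As an estimate for a member left out, the median of the others has a mean absolute error of 2.1 kcal/mol; for 65% of the members it lies within two kcal/mol. This reaction's own estimate, made without it, is 31.5 kcal/mol. Calculated, this reaction's barrier is 32.1 kcal/mol. This reaction's barrier falls inside the span of eight of ten of the card's barriers. The estimate is 0.6 kcal/mol too low; this miss is smaller than the card's mean error, 2.1 kcal/mol. At the saddle point, S3-C5 spans 2.43 Å to 2.67 Å over the card's middle eight tenths, is estimated at 2.58 Å and calculated at 2.60 Å; O1-C4 spans 1.83 Å to 1.94 Å over the card's middle eight tenths, is estimated at 1.90 Å and calculated at 1.93 Å.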